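Groups on the reacting atoms, straight off the drawing: `CC(=O)[C:8]#[N+:4][O-:2].CO/[CH:7]=[CH:9]\C>>CO[C@H:7]1[O:2][N:4]=[C:8](C(C)=O)[C@H:9]1C`. The step drawn here, read from left to right, is a 1,3-dipolar cycloaddition of a nitrile oxide to an alkene.

The left partner is `CC(=O)[C:8]#[N+:4][O-:2]`, the nitrile oxide. Its reacting chain is C8, N4, O2: C8 is triple-bonded to N4, N4 carries the formal plus charge, and O2, bonded to N4, carries the formal minus charge. C8 has one further substituent, an acetyl group, joined through its carbonyl carbon. The drawing leaves that acetyl group as it is on both sides of the arrow. The right partner is `C/[CH:9]=[CH:7]\OC`, an enol ether. C7 and C9 share its double bond. C7 bears a methoxy group and one hydrogen, C9 bears a methyl group and one hydrogen, and the methoxy and methyl groups stand cis across C9-C7 as drawn.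

Two bonds form. C8-C9 joins the nitrile oxide carbon to the methyl-bearing alkene carbon, and O2-C7 joins the oxide oxygen to the methoxy-bearing carbon. C8-N4 drops to a double bond, and C9-C7 drops to a single bond. N4-O2 is drawn as a single bond on both sides of the arrow, and the formal charges on N4 and O2 are gone from the product. At the saddle point the reacting atoms C8, N4, O2, C7 and C9 form a ring of five atoms.

The product `CO[C@H:7]1[O:2][N:4]=[C:8](C(C)=O)[C@H:9]1C` carries one new five-membered ring, made of one oxygen, one nitrogen and three carbons. In it C8 keeps the acetyl group, C7 keeps the methoxy group and one hydrogen, C9 keeps the methyl group and one hydrogen, and C7 and C9 are stereocentres as drawn.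

On geometries from B3LYP-D3(BJ)/def2-SVP throughout: electronic energies in the gas phase, with barriers from the complex of the two partners. The two molecules first bind to a complex that lies 3.5 kcal/mol below them at M06-2X/def2-TZVP; from the separated molecules the saddle point stands at 8.2 kcal/mol: the barriers here count from the complex, where the climb starts. This step's barrier is 11.7 kcal/mol at M06-2X/def2-TZVP and 11.1 kcal/mol at ωB97M-V/def2-TZVP: it moves by -0.6 kcal/mol. The class's own record, 1,474 steps computed alike: a median move of -2.7 kcal/mol, eight of ten from -3.3 kcal/mol to -1.8 kcal/mol: this step lies over the upper end of that span. In eight of ten or more of these steps the class's median, added to the barrier at M06-2X/def2-TZVP, gave the barrier at ωB97M-V/def2-TZVP to within 0.9 kcal/mol: on a next step of the class computed alike allow for that much. On this step itself 11.7 kcal/mol with the median added gives 9.0 kcal/mol, 2.1 kcal/mol from the 11.1 kcal/mol at ωB97M-V/def2-TZVP: outside that allowance; without the median added the miss is 0.6 kcal/mol; this step is itself among the 1,474 steps counted.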